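The question is which bonds change in `CC(=O)O[C@@H:3]1[C:2](=O)[CH:1]=[C:5]1Cl>>CC(=O)O/[CH:3]=[C:5](/Cl)[CH:1]=[C:2]=O` and how high the barrier of this step is.

The acetoxy group sits on C3, which also carries one hydrogen and is the one stereocentre of the reactant. Next to C3 stand two carbons: C2, the ketone carbon, and C5, which carries the chlorine. C1 bears one hydrogen and links C2 to C5, by a single bond to C2 and by the drawn double bond to C5. These four carbons make up a four-membered ring, a cyclobutenone.

The product has no ring. Its carbons form an open chain that runs from C3 through C5 and C1 to C2, with the acetoxy oxygen at the C3 end and the ketone oxygen at the C2 end.

Set the two drawings side by side and the changes can be read off. C2-C3 breaks, and it is the one bond that is lost. No pair of atoms that stood apart in the reactant becomes bonded. C2-C1 rises to a double bond, and with the carbonyl on C2 this makes the ketene unit of the product. C5-C3 rises to a double bond, which bears the chlorine on C5 and the acetoxy group on C3. C1-C5 drops to a single bond, and it now joins the new alkene to the ketene. C3 ceases to be a stereocentre: it carries one hydrogen and the acetoxy oxygen on a double bond. The acetoxy group and the chlorine stay on the carbons they started on.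

There is one molecule on each side of the arrow, and the whole change runs through the ring carbons.

No structure was relaxed in a solvent: each number there rests on single points at the gas-phase geometries and is set against the gas phase; energies are electronic, at B3LYP-D3(BJ)/def2-SVP, the barrier counted from the minimum at the reactant end of the path; 0.5 kcal/mol or less counts as about the same.

The calculation gives this ring opening a barrier of 30.1 kcal/mol in the gas phase.

Acetonitrile raises the barrier by 1.1 kcal/mol in the conductor-like model and raises it by 1.6 kcal/mol in SMD.

Toluene raises the barrier by 0.6 kcal/mol in the conductor-like model and raises it by 1.2 kcal/mol in SMD.

In the conductor-like model the barrier comes out about the same in acetonitrile and in toluene: 0.5 kcal/mol apart.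

By charge is meant the IAO charge.

The labelled atoms are the ring carbons C1, C2, C3 and C5 of the reactant as drawn, and at them C2-C3 breaks, C2-C1 rises to a double bond, C5-C3 rises to a double bond and C1-C5 drops to a single bond.

At the transition state the labelled atoms bear 0.16 e more charge, signs aside, than at the reactant end of the path.

In every 100 steps computed alike whose labelled atoms bear over 0.10 e more charge, signs aside, at the transition state, acetonitrile in the conductor-like model lowers the barrier in 64, raises it in 15 and leaves it about the same in 21: this step belongs to the 15 with the higher barrier; in SMD acetonitrile raises this step's barrier.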